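Bonds to make and break in `Fc1ccc([N+:8](=[CH2:9])[CH-:1]/[CH:5]=[CH:7]\[CH3:6])cc1>>Fc1ccc([N:8]([CH3:9])/[CH:1]=[CH:5]\[CH:7]=[CH2:6])cc1`: H6-C9 is new on the product side, and H6-C6 is gone from it. The step drawn here, read from left to right, is a [1,6] shift of hydrogen from a methyl group, cis to the dipole on the far carbon of the vinyl group, to the methylene end of a vinyl azomethine ylide, giving an N-methyl-1-aminodiene. Left-hand molecule first. N8 carries the para-fluorophenyl ring and a formal plus charge, and a double bond ties it to C9, a methylene carbon with two hydrogens. N8 is also bonded to C1, which has one hydrogen and the formal minus charge. The chain runs on from C1 to C5, then across the C7-C5 double bond, and ends at C6, a methyl carbon with H6 among its three hydrogens. Right-hand molecule next. It has no formal charges, and N8 has three single bonds: to the ring, to C9 and to C1. H6 passes from C6 to C9, and C9 becomes a methyl group on nitrogen. N8-C9 drops to a single bond, and C7-C5 drops to a single bond as well. C5-C1 rises to a double bond, which puts C1 and C5 in a vinyl unit on nitrogen. C6-C7 rises to a double bond, and C6 is left as a terminal methylene carbon with two hydrogens. The comparison is of electronic energies in the gas phase; reaction energies are differences between the reactant and the product, each at its lowest located minimum; the two levels differ in how the energy is computed, not in the structures: the geometries are those of B3LYP-D3(BJ)/def2-SVP. From M06-2X/def2-TZVP to ωB97M-V/def2-TZVP this step's reaction energy goes from -27.6 kcal/mol to -28.5 kcal/mol: the reaction energy shifts by -0.9 kcal/mol. Within the class, over 127 counted steps, the shift has its median at -1.7 kcal/mol; -2.6 kcal/mol to -1.0 kcal/mol holds eight of ten; this step is among those counted and lies over that span. On a further step of the class, its reaction energy at M06-2X/def2-TZVP less 1.7 kcal/mol stands for the one at ωB97M-V/def2-TZVP, allowing 0.9 kcal/mol, as far as that span reaches from the median; it is the shift's spread that the margin measures: how near either level comes to the true value is another matter; the margin, 0.9 kcal/mol, is more than half of the median's 1.7 kcal/mol: the rule tells which way the reaction energy shifts rather than by how much. For this step the rule yields -27.6 kcal/mol less 1.7 kcal/mol, that is -29.3 kcal/mol; at ωB97M-V/def2-TZVP the calculation gives -28.5 kcal/mol; the two values lie 0.8 kcal/mol apart, inside the margin; the rule aside, 0.9 kcal/mol separates the value at M06-2X/def2-TZVP from the value at ωB97M-V/def2-TZVP; since the margin is the span's longer side, a step beyond the end nearer the median can still lie inside it.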